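The forecaster saw the structures, the bonds that change and the question asked, and it saw no number of the calculation. The reaction as drawn is `O=[N+]([O-])c1ccc(OC(=O)C[C@@H](C[CH:5]=[O:4])c2ccccc2)cc1.C1CC[N:8](/[CH:7]=[CH:6]/C)[C@@H]1[C:2]([OH:1])=O>>c1cc(OC(C[C@H](c2ccccc2)C[C@@H:5]([OH:4])[C@H:6](C)/[CH:7]=[N+:8]2\CCC[C@H]2[C:2]([O-:1])=O)=O)ccc1[N+]([O-])=O`. In kind, the step is an addition of a proline enamine to an aldehyde. In the substrate, C5 is the aldehyde carbon and O4 is its oxygen. The substrate also carries a phenyl group and a nitrophenyl ester, and no bond of these groups stands on the list of changes. In the propanal proline enamine, C6 and C7 share a double bond, C6 bears a methyl group, and C7 is bonded to N8. The enamine nitrogen belongs to a five-membered ring that carries a carboxylic acid group. That group contains C2, O1 and H1. Between the two sides, C5-C6 forms, O4-H1 forms and H1-O1 breaks. C7-C6 turns into a single bond, N8-C7 turns into a double bond, and O4-C5 becomes a single bond. In the product, N8 carries a positive formal charge, O1 carries a negative one, and O4 belongs to a hydroxyl group.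

The forecaster pictured a compact cyclic arrangement in which the acid would hand H1 to O4 while C6 attacked C5. It judged the enamine electron rich and the aldehyde unhindered. It concluded that the electronic energy of the saddle point should lie near that of the separated partners or slightly above it. The forecaster reasoned that bringing two molecules together should cost free energy at one atmosphere. It also reasoned that the ordered cyclic structure would freeze several rotations. The forecaster concluded that these costs would set the barrier. The forecaster expected C5-C6 to be slightly shorter than in a very early addition because C5 would have to pyramidalise before O4 became basic enough to take the proton. The forecaster expected H1 to be shared between O1 and O4 because the increasingly basic oxygen would pull it across as C5-C6 formed.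

The origin of energies and coordinates is a neural network potential named OrbMol v2. Counting starts at the separate molecules, with gas-phase free energy (298 K and 1 atm, low modes treated after Grimme), save where noted. For this step, the calculation shows a 25.0 kcal/mol barrier. The blind guess of 17.0 kcal/mol for the barrier was 8.0 kcal/mol too low. The step as a whole has a reaction energy that comes to 9.1 kcal/mol between the isolated, relaxed molecules of the two sides. The path was followed from one initial conformer.

The bonds at the transition state come next. GFN2-xTB yielded the Wiberg bond orders. Around the enamine, the optimised structure has C7-C6 with a bond order of 1.41 at the transition state and N8-C7 with a bond order of 1.38. The same structure has O4-C5 with a bond order of 1.39 and O1-C2 with a bond order of 1.35. The new carbon-carbon bond appears as C5-C6 with a bond order of 0.34. Its geometry shows C5-C6 at 2.22 Å at the saddle point. The forecast of 1.98 Å for C5-C6 turned out 0.24 Å too short. The product has C5-C6 at 1.57 Å at the product end of the path.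

The hydrogen remains. The reactant has H1-O1 at 0.98 Å at the reactant end of the path. The saddle point shows H1-O1 measuring 1.33 Å in the transition state, and its strength there is H1-O1 with a bond order of 0.25. On the other side of H1, the saddle point has O4-H1 with a bond order of 0.56. The product has an O4-H1 length of 0.98 Å at the path's end. The computed saddle point has O4-H1 measuring 1.10 Å in the transition structure. The forecast of 1.25 Å for O4-H1 turned out 0.15 Å too long. The potential approximates ωB97M-V with def2-TZVPD. The energy of the saddle point was lowered by three tenths of a kcal/mol, a correction fitted to DFT on related steps.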